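In `C[CH2:7][CH:1](O)[C:3](C)(C)[O:6]O>>C[CH2:7][C:3](C)(C)[CH:1](O)[O:6]O` you have four bonds to deal with: C3-C7 and C1-O6 have to form, C1-C7 and C3-O6 have to break. A carbon-carbon bond forms, a carbon-oxygen bond forms, a carbon-carbon bond breaks and a carbon-oxygen bond breaks: this pattern the step shares with the other members of its class, steps that start from one molecule, all from two public data sets, all recomputed alike. Membership goes by the changing bonds and by which of them share an atom, not by what else the molecule bears; the largest member has 10 non-hydrogen atoms.

What do you start from? An open-chain alcohol that also carries a hydroperoxide group. C1 bears the hydroxyl group, one hydrogen and an ethyl group, attached through its methylene carbon C7. C7 bears a methyl group and two hydrogens. C3, the neighbour of C1, bears two methyl groups and the hydroperoxide group, attached through O6, and O6 is joined to a further oxygen that ends in a hydrogen. Neither molecule carries a formal charge. What is new in the product? The ethyl group now stands on C3, through C7, and the hydroperoxide group stands on C1, through O6. C1 now carries two oxygens, the hydroxyl oxygen and O6, and C3 carries four carbons. And at the saddle point? The reacting atoms C1, C7, C3 and O6 form a ring of four atoms.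

Barriers from the minimum at the reactant end of the path, in electronic energy, in the gas phase, on geometries optimised at B3LYP-D3(BJ)/def2-SVP. 79.2 kcal/mol at B3LYP/def2-SVP, 78.2 kcal/mol at B3LYP-D3(BJ)/def2-SVP: this step's barrier moves by -1.0 kcal/mol between the two. In its class, 95 steps computed alike, the same change comes to -0.6 kcal/mol in the median and to between -1.2 kcal/mol and 0.0 kcal/mol in eight of ten: this step lies inside that span. The barrier at B3LYP-D3(BJ)/def2-SVP of a next step computed alike is estimated by its barrier at B3LYP/def2-SVP with the class's median added, give or take 0.6 kcal/mol: eight of ten or more of the counted steps lay inside. This step's own barriers, 79.2 kcal/mol at B3LYP/def2-SVP and 78.2 kcal/mol at B3LYP-D3(BJ)/def2-SVP, differ by 1.0 kcal/mol; with the median added the sum reads 78.6 kcal/mol and misses by 0.4 kcal/mol: within the allowance. This step is itself among the 95 steps counted.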